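`CC(=O)O/[CH:1]=[CH:6]/[CH2:9][SiH2:5]C`

On the silicon atom Si5 of the starting material in `CC(=O)O/[CH:1]=[CH:6]/[CH2:9][SiH2:5]C>>CC(=O)O[C@@H:1]([SiH2:5]C)[CH:6]=[CH2:9]` sit one methyl group and two hydrogens, and Si5 is bonded to C9, a methylene carbon. Next to C9 stands C6, which bears one hydrogen and is double-bonded to C1. C1 bears one hydrogen and the oxygen of an acetate group, so the molecule is an enol acetate. As drawn, the double bond is trans, with the acetate oxygen and C9 on opposite sides of it. In the reaction, silicon moves from one end of the three-carbon chain to the other: Si5-C9 breaks and Si5-C1 forms, on the carbon that carries the acetate oxygen. In the same step, C6-C1 drops to a single bond and C9-C6 rises to a double bond. C1 now holds silicon beside its acetate oxygen and is a stereocentre as drawn, and C9 is the terminal methylene carbon of a new vinyl group.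

A card (the numbers of one class's reactions, counted together) of this reaction's class rests on 51 reactions that we have computed ourselves; each is, as drawn, a 1,3-silyl shift of an allylsilane; without exception they start from an allylsilane with an (E) group at position 3 and one methyl group and two hydrogens on silicon. Electronic energies throughout, at ωB97M-V/def2-TZVP//B3LYP-D3(BJ)/def2-SVP in the gas phase; barriers are measured from the minimum at the reactant end of the path. Half of the card's barriers lie under 47.5 kcal/mol, half over it; the middle eight tenths reach from 43.3 kcal/mol to 50.6 kcal/mol. Estimating each member by the median of all the others gives a mean absolute error of 2.5 kcal/mol, and 53% of the members come out within two kcal/mol. For this reaction the estimate, the median of the other members, is 47.4 kcal/mol. Computed, this reaction's barrier comes to 52.0 kcal/mol. This reaction's barrier falls over the upper end of the span of eight of ten of the card's barriers. The estimate stands 4.6 kcal/mol too low, which is larger than the 2.5 kcal/mol that the card errs by on the mean. At the saddle point, the card has Si5-C1 between 2.32 Å and 2.39 Å in eight of ten reactions and estimates 2.36 Å; calculated: 2.34 Å; the card has Si5-C9 between 2.34 Å and 2.46 Å in eight of ten reactions and estimates 2.42 Å; calculated: 2.34 Å.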